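The two reactants are `[H]/N=[CH:9]\[O:8]C` and `N=[C:7]=[N:4]N`. In the first, C9 carries one hydrogen, a double bond to an imine nitrogen and a single bond to O8, and O8 in turn carries a methyl group. In the second, C7 is the middle carbon of a cumulated unit, doubly bonded on one side to an unsubstituted imine nitrogen and on the other to N4, which bears an amino group. The product `[H]/N=[C:7](/[N:4](N)/[CH:9]=N\[H])[O:8]C` is a single molecule in which N4 is attached to both carbons and the methoxy group stands on C7.

Setting the drawings side by side gives the list of changes. N4-C9 forms and C7-O8 forms, while C9-O8 breaks. N4-C7, drawn double in the reactant, drops to a single bond in the product. The four reacting atoms, N4, C7, O8 and C9, make up a four-membered ring at the saddle point. In effect, the methoxy group is exchanged from one carbon to the other while the nitrogen takes its place. What remains open from the drawings is how the three bonds share the change at the saddle point. How long is each of them there? Which of the two new bonds has come further?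

On the geometry, the calculation gives 1.68 Å for N4-C9 and 1.93 Å for C7-O8 and 1.65 Å for C9-O8 at the transition state. For what is meant below by the change of a bond, the bond orders are of Wiberg's kind, in the IAO basis and the charges are IAO charges, at B3LYP-D3(BJ)/def2-SVP on the data set's geometries. On the two new bonds, the calculation finds that N4-C9 is further along than C7-O8 at the transition state. In figures, N4-C9 has made 57% of its change in bond order at the transition state, and C7-O8 has made 32% of its change in bond order. For the breaking bond the calculation finds that C9-O8 has made 45% of its change in bond order. For the fourth bond of the ring the calculation gives a bond order of 1.48 for N4-C7. Does the saddle point look like the reactants or like the product? By the calculated bond orders, on average the three forming and breaking bonds stand at 45% of their change in bond order at the transition state, and this is a central transition state.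

How is the charge spread over the four-membered ring? The calculation gives C7 with a charge of 0.41 e at the transition state and O8 with a charge of -0.41 e. The other pair of ring atoms shows C9 with a charge of 0.22 e and N4 with a charge of -0.14 e.

The energies come next, and a convention is needed for them: barriers are counted from the separate reactants, each as the data set optimised it on its own; unless something else is named they are given in electronic energy, in the gas phase, at B3LYP-D3/TZVP. The energies are the RGD1 data set's own, at B3LYP-D3/TZVP; the set assigned the saddle point to this reaction with a trained classifier and reports no path followed from it at a DFT level; bond orders and charges are ours, at B3LYP-D3(BJ)/def2-SVP on the data set's geometries. How high is the climb to a four-membered ring of this kind? The calculation gives a 44.2 kcal/mol barrier in electronic energy at B3LYP-D3/TZVP in the gas phase (above the separate reactants, each as the data set optimised it on its own). For the two sides of the reaction it gives a reaction energy of -27.8 kcal/mol in electronic energy at B3LYP-D3/TZVP in the gas phase (between the molecules of the two sides, each as the data set optimised it on its own). For the way back the calculation gives a reverse barrier of 72.0 kcal/mol in electronic energy at B3LYP-D3/TZVP in the gas phase (above the product as the data set optimised it on its own).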